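What is actually on the page, before any energy is named? The step as drawn is `C[C:6]1(C)[C:5](=O)[CH:4]=[C:8]1C(F)F>>C[C:6](C)=[C:8](C(F)F)[CH:4]=[C:5]=O`. The reactant holds a four-membered ring. C6 carries two methyl groups, C5 carries the carbonyl oxygen, C4 carries one hydrogen, and C8 carries the difluoromethyl group. Which bonds have to change? C5-C6 breaks, which opens the ring. C5-C4 rises to a double bond. C8-C6 rises to a double bond. C4-C8 drops to a single bond. C6 keeps its two methyl groups, C8 keeps the difluoromethyl group, and C5 ends up doubly bonded to both C4 and the oxygen.

The step drawn here, read from left to right, is an electrocyclic ring opening of a cyclobutenone to a vinylketene.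

The drawing settles the bonds and stops there. How high is the saddle point that lies between the two structures? Counted from which starting point? And does the figure stay put when the level of theory changes?

A figure needs its terms named first: energies are given in electronic energy at ωB97M-V/def2-TZVP//B3LYP-D3(BJ)/def2-SVP in the gas phase, unless something else is named, and a barrier is counted from the reactant at its lowest located minimum. On those terms the calculation finds a barrier in electronic energy above the reactant at its lowest located minimum at ωB97M-V/def2-TZVP//B3LYP-D3(BJ)/def2-SVP in the gas phase that comes to 31.8 kcal/mol.

From where, exactly, is that counted? The step has one molecule and no partner, so the matter narrows to the reactant's own starting point: is the minimum at the reactant end of the path the same point as the reactant at its lowest located minimum? Counted from the end of the path, the calculation places the step at a barrier in electronic energy above the minimum at the reactant end of the path at ωB97M-V/def2-TZVP//B3LYP-D3(BJ)/def2-SVP in the gas phase that comes to 31.8 kcal/mol.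

The zero is one question, the level another. What happens to the barrier when the geometries stay fixed and the energy method is exchanged? The barrier in electronic energy above the reactant at its lowest located minimum in the gas phase, always with the saddle point and the minima on both sides as optimised at B3LYP-D3(BJ)/def2-SVP, comes to 28.3 kcal/mol at B3LYP-D3(BJ)/def2-SVP, 28.3 kcal/mol at B3LYP-D3(BJ)/6-31G(d), 27.0 kcal/mol at B3LYP-D3(BJ)/def2-TZVP, 32.2 kcal/mol at ωB97X-D/def2-TZVP and 31.8 kcal/mol at ωB97M-V/def2-TZVP.

How far does each level stand from the one that produced the geometries? First, set against B3LYP-D3(BJ)/def2-SVP, B3LYP-D3(BJ)/6-31G(d)//B3LYP-D3(BJ)/def2-SVP moves the barrier, counted from the reactant at its lowest located minimum, by 0.0 kcal/mol, which counts as about the same, both in electronic energy in the gas phase. Next, set against B3LYP-D3(BJ)/def2-SVP, B3LYP-D3(BJ)/def2-TZVP//B3LYP-D3(BJ)/def2-SVP lowers the barrier, counted from the reactant at its lowest located minimum, by 1.3 kcal/mol, both in electronic energy in the gas phase. Last, set against B3LYP-D3(BJ)/def2-SVP, ωB97X-D/def2-TZVP//B3LYP-D3(BJ)/def2-SVP raises the barrier, counted from the reactant at its lowest located minimum, by 3.9 kcal/mol, both in electronic energy in the gas phase.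

Where does the step lead, and what separates its two ends?

The step has a reaction energy of -2.1 kcal/mol in electronic energy between the minima at the two ends of the path at B3LYP-D3(BJ)/def2-SVP in the gas phase.

The path ends with a reaction energy of 0.0 kcal/mol in electronic energy between the minima at the two ends of the path at ωB97M-V/def2-TZVP//B3LYP-D3(BJ)/def2-SVP in the gas phase.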